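On seeing `c1cccc(C#Cc2nc3n([C@@H]4O[C@@H]([C@H]([C@H]4O)O)/[C:9](=[CH:3]\C)[O:7][CH2:8][CH:2]=[CH2:1])cnc3c(n2)N)c1>>[O:7]=[C:9]([C@@H:3](C)[CH2:1][CH:2]=[CH2:8])[C@@H]1[C@H]([C@@H](O)[C@H](n2cnc3c2nc(C#Cc2ccccc2)nc3N)O1)O`, the forecaster thought first of the strong drive from forming the carbonyl group. As drawn, the step is a Claisen rearrangement of an allyl enol ether.

In the reactant, O7 links C9 to C8, and C9 is doubly bonded to C3, which carries a methyl group. C9 also bears a carbon of a five-membered sugar ring, next to the ring oxygen. That ring carries two hydroxyl groups and a fused heteroaromatic base with an amino group and a phenyl-substituted alkyne. C1-C3 forms and C8-O7 breaks. In the product, O7 is the ketone oxygen on C9, C2 and C8 are joined by a double bond, and C1-C2 and C9-C3 have dropped from double to single bonds.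

The forecaster reasoned from the unsubstituted parent system and then adjusted for each group. It reasoned that a barrier should remain because the breaking bond would have to stretch. The forecaster argued that the sugar carbon on C9 should stabilise the polarised transition state. It expected this to lower the barrier as C9 turns into a carbonyl carbon. The forecaster judged that the ring oxygen would offset this effect slightly. It thought that the methyl group on C3 should have a small net effect. The hydroxyl groups and the base were thought to matter only slightly.

For the geometry, the forecaster expected C8-O7 to stretch a little beyond the parent value because of the substituent at C9. It reasoned that C1-C3 should remain long since the substituted C3 terminus should approach reluctantly in an exothermic step.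

Both geometries and energies were computed with a neural network potential named OrbMol v2. Gas-phase electronic energy is meant, counted from the minimum at the start of the path. The computation yields a barrier of 30.9 kcal/mol. The blind guess of 27.0 kcal/mol for the barrier came out 3.9 kcal/mol too low. For the step as a whole, the computed result is a reaction energy that comes to -18.4 kcal/mol between the minima at either end. A single initial conformer underlies the barrier.

The geometry of the saddle point comes next. The bond orders are of Wiberg's kind, from GFN2-xTB. The two bonds drawn as forming and breaking carry a bond order of 0.33 for C1-C3 in the transition structure and a bond order of 0.46 for C8-O7. Around C9, the optimised structure has a bond order of 1.45 for C9-C3 and a bond order of 1.36 for O7-C9. On the allyl side stand a bond order of 1.37 for C2-C8 and a bond order of 1.55 for C1-C2.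

The breaking bond is the next question. The reactant has C8-O7 measuring 1.42 Å at the start of the path, and the saddle point has C8-O7 of length 1.87 Å at the saddle. The guess of 2.00 Å for C8-O7 ended up 0.13 Å too long. The new carbon-carbon bond remains. The product has C1-C3 measuring 1.54 Å at the path's product end, set against C1-C3 measuring 2.21 Å at the transition state. The guess of 2.35 Å for C1-C3 ended up 0.14 Å too long. The potential was trained to match ωB97M-V/def2-TZVPD. A correction fitted to DFT on like steps lowered the energy of the saddle point by three tenths of a kcal/mol.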